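Let us start with what is drawn. The diene `[CH2:9]=[CH:4]/[CH:3]=[CH:5]/Br` carries a bromine on its terminal carbon C5, while the other terminus, C9, is a plain methylene end. The dienophile `[CH2:2]=[CH:1]C(=O)NC` carries a secondary amide group on C1, and C2 is unsubstituted. Two bonds form, C9-C2 and C5-C1. Between them, C4-C3 rises to a double bond, while C9-C4, C3-C5 and C2-C1 each drop to a single bond. The product `CNC(=O)[C@H]1CCC=C[C@@H]1Br` is a cyclohexene with bromine and amide on neighbouring ring carbons. At the transition state the reacting atoms form a ring of six, exo, with the diene s-cis.

Before any number goes on the board, we retell what a forecaster made of these structures. The forecaster reasoned that nitrogen donation would weaken the pull of the amide carbonyl, so the climb should exceed that of an acrylate. It reasoned that the exo arrangement would give up some stabilisation. The bromine was thought to make the s-cis form of the diene less comfortable (mistakenly, since in this E diene the bromine points outward and does not crowd that form) and to dampen reactivity. For the reaction energy the forecaster pictured two pi bonds traded for two sigma bonds, which should release much energy. It expected that release to be tempered by lost conjugation on both partners and by what it mistook for a cis pair of groups on the new ring, where the bromine and the amide are in fact trans.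

Now we need a convention: unless something else is named, an energy here is an electronic energy at ωB97M-V/def2-TZVP on geometries from B3LYP-D3(BJ)/def2-SVP in the gas phase, and a barrier is counted from the separated molecules. For this saddle point the calculation gives a 15.3 kcal/mol barrier in electronic energy above the separated molecules at ωB97M-V/def2-TZVP//B3LYP-D3(BJ)/def2-SVP in the gas phase. On the height of the climb, the blind forecast of 21.0 kcal/mol for the barrier in electronic energy above the separated molecules at ωB97M-V/def2-TZVP//B3LYP-D3(BJ)/def2-SVP in the gas phase lies 5.7 kcal/mol over the calculated value. The blind forecast of -36.0 kcal/mol for the reaction energy in electronic energy between the separate, relaxed molecules of the two sides at ωB97M-V/def2-TZVP//B3LYP-D3(BJ)/def2-SVP in the gas phase lies 13.8 kcal/mol over the calculated value.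

Next we walk through the kinds of energy. With the vibrational ground level included we write down a 17.4 kcal/mol barrier in electronic energy with zero-point energy above the separated molecules at ωB97M-V/def2-TZVP//B3LYP-D3(BJ)/def2-SVP in the gas phase. The thermal step brings a 16.4 kcal/mol barrier in enthalpy above the separated molecules at ωB97M-V/def2-TZVP//B3LYP-D3(BJ)/def2-SVP in the gas phase. Then we find a 30.9 kcal/mol barrier in free energy (harmonic, 1 atm) above the separated molecules at ωB97M-V/def2-TZVP//B3LYP-D3(BJ)/def2-SVP in the gas phase. The free energy of activation is the free energy of the saddle point minus that of the starting molecules, at a stated temperature and standard state, and it is the quantity that enters a rate expression. Treating the soft vibrations differently, we get a 31.5 kcal/mol barrier in free energy (low modes after Grimme, 1 atm) above the separated molecules at ωB97M-V/def2-TZVP//B3LYP-D3(BJ)/def2-SVP in the gas phase. Changing the standard state leaves us with a 29.6 kcal/mol barrier in free energy (low modes after Grimme, 1 M) above the separated molecules at ωB97M-V/def2-TZVP//B3LYP-D3(BJ)/def2-SVP in the gas phase.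

Now the same geometries at other levels: on the geometries optimised at B3LYP-D3(BJ)/def2-SVP, the saddle point's and those of the minima on both sides, the barrier in electronic energy above the separated molecules in the gas phase comes to 8.0 kcal/mol at B3LYP-D3(BJ)/def2-SVP, 7.7 kcal/mol at B3LYP-D3(BJ)/6-31G(d), 10.6 kcal/mol at M06-2X/6-31G(d) and 15.3 kcal/mol at ωB97M-V/def2-TZVP. Against the level of the geometry itself, going from B3LYP-D3(BJ)/def2-SVP to B3LYP-D3(BJ)/6-31G(d)//B3LYP-D3(BJ)/def2-SVP, in electronic energy in the gas phase, moves the barrier, counted from the separated molecules, by 0.3 kcal/mol, which counts as about the same. Likewise, going from B3LYP-D3(BJ)/def2-SVP to M06-2X/6-31G(d)//B3LYP-D3(BJ)/def2-SVP, in electronic energy in the gas phase, raises the barrier, counted from the separated molecules, by 2.5 kcal/mol.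

The media come at the end. For toluene, going from the gas phase to the SMD (solvation model based on density) continuum model of toluene at B3LYP-D3(BJ)/def2-SVP, in electronic energy, raises the barrier, counted from the separated molecules, by 1.3 kcal/mol. For acetonitrile, going from the gas phase to the SMD (solvation model based on density) continuum model of acetonitrile at B3LYP-D3(BJ)/def2-SVP, in electronic energy, raises the barrier, counted from the separated molecules, by 2.4 kcal/mol.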